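Isopropoxy member: `C[c:9]1[n:5][n:1][cH:8][n:3][n:2]1.CC(C)O[CH:7]=[CH2:11]>>CC(C)O[C@H:7]1[C@@:9]2(C)[N:5]=[N:1][C@H:8]([N:3]=[N:2]2)[CH2:11]1`. Methyl member: `C[c:9]1[n:5][n:1][cH:8][n:3][n:2]1.C[CH:7]=[CH2:11]>>C[C@:9]12[N:5]=[N:1][C@H:8]([N:3]=[N:2]1)[CH2:11][C@@H:7]2C`. Read from left to right, both reactions drawn here are of one class: each is a Diels-Alder reaction of an azine with an alkene or allene.

One change separates the two drawings: the group on C7 is isopropoxy in the isopropoxy member and methyl in the methyl member. Everything else about the reacting skeleton is shared. The azine in both is `C[c:9]1[n:5][n:1][cH:8][n:3][n:2]1`, a six-membered ring of two carbons and four nitrogens. Going round it: C9, which carries a methyl group, then N5, N1, C8, which carries a hydrogen, then N3, N2 and back to C9. The alkene partner is isopropyl vinyl ether, `[CH2:11]=[CH:7]OC(C)C`, in the isopropoxy member and propene, `[CH2:11]=[CH:7]C`, in the methyl member. C7 and C11 are its two alkene carbons, with C11 the unsubstituted methylene end.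

Two bonds form: C9-C7 and C8-C11. No bond breaks in the drawing. C7-C11 drops to a single bond, N2-N3 and N5-N1 rise to double bonds, and C9-N2, C9-N5, N1-C8 and N3-C8 drop to single bonds. The varied group sits directly on C7, an atom that takes on a new bond; in the isopropoxy member it is attached through oxygen. The products, `CC(C)O[C@@H:7]1[CH2:11][C@H:8]2[N:3]=[N:2][C@:9]1(C)[N:5]=[N:1]2` and `C[C@H:7]1[CH2:11][C@H:8]2[N:3]=[N:2][C@:9]1(C)[N:5]=[N:1]2`, are bicycles with C9 and C8 as bridgeheads, linked by three bridges: N5-N1, N2-N3 and C7-C11.

A barrier means, for both members, the height above the separated molecules; every barrier below is an electronic energy at B3LYP-D3(BJ)/def2-SVP; no structure is optimised anew in the solvent model: the geometries are the gas-phase ones; two barriers that lie 1.0 kcal/mol or less apart count as too close to call.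

The isopropoxy member comes to a barrier of 7.3 kcal/mol in the gas phase, the methyl member to one of 9.7 kcal/mol: the two lie 2.4 kcal/mol apart, and the isopropoxy member has the lower barrier.

In a conductor-like polarizable continuum model of toluene one finds a barrier of 6.9 kcal/mol for the isopropoxy member and of 9.2 kcal/mol for the methyl member; the gap is 2.3 kcal/mol, and the lower barrier is the isopropoxy member's.

Going from the gas phase to the conductor-like model of toluene, the barrier of the isopropoxy member moves by -0.4 kcal/mol, that of the methyl member by -0.5 kcal/mol; taken as the methyl member's barrier less the isopropoxy member's, the gap is +2.4 kcal/mol in the gas phase and +2.3 kcal/mol in the conductor-like model of toluene, a move of 0.1 kcal/mol.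

With 406 pairs of 314 reactions of this class counted, 0.5 kcal/mol is the median size of a barrier's move and 0.3 kcal/mol that of a gap's; eight of ten gaps move by 0.7 kcal/mol or less; among the 254 pairs with a called gap in the gas phase the order is the same in the conductor-like model of toluene for 222, the other way round for none and too close to call for 32; this pair is one of those counted.

If a further pair of this class is in question, what the gap is in the gas phase serves as the estimate in the conductor-like model of toluene, and 0.7 kcal/mol is what eight of ten keep within; against a gap's 0.3 kcal/mol, a barrier's own median move is 0.5 kcal/mol: more, but not twice as much; none of these numbers says how accurate the continuum model is.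

With 0.1 kcal/mol, the move of this pair's gap lies within the 0.7 kcal/mol that eight of ten keep; the order of the two holds, with the isopropoxy member the lower in the gas phase as in the conductor-like model of toluene.

How often such an estimate holds was counted on some computed cases of the class; for further cases it may hold less often.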